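`CC(=O)OC[C:3]1=[C:7](F)[C:10](=[O:4])[C:2](=[O:9])[O:1]1>>CC(=O)OC[C:3]([C:7](F)=[C:10]=[O:4])=[O:1].[C-:2]#[O+:9]`

`Fc1ccc([C:3]2=[C:7](F)[C:10](=[O:4])[C:2](=[O:9])[O:1]2)cc1>>[O+:9]#[C-:2].Fc1ccc([C:3](=[O:1])[C:7](F)=[C:10]=[O:4])cc1`

Taken from left to right as drawn, each of the two reactions is a loss of carbon monoxide from a furan-2,3-dione to an alpha-oxoketene.

The two structures differ in one group, the substituent on C3: the acetoxymethyl member carries an acetoxymethyl group there, the 4-fluorophenyl member a 4-fluorophenyl group. The left-hand side of each reaction holds one molecule, a five-membered ring of O1, C2, C10, C7 and C3, with O4 on C10 and O9 on C2. The right-hand side holds two molecules: carbon monoxide, made of C2 and O9, and an open chain in which C3 bears O1, C7 and the varied group, while C7 bears C10 and C10 bears O4. In both members O1-C2 and C2-C10 break, and no bond joins a pair of atoms that were unbonded on the left-hand side. Between atoms that stay joined, O1-C3 rises to a double bond and C10-C7 rises to a double bond, C7-C3 drops to a single bond, and C2-O9, drawn double on the left-hand side, is drawn triple on the right-hand side. The varied group is bonded to C3 on both sides. C3 is an atom whose bonds change, and it stands next to O1, one end of the broken O1-C2 bond. A methylene carbon joins the group to C3 in the acetoxymethyl member, a ring carbon in the 4-fluorophenyl member; the ester part and the ring fluorine lie further off.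

A reaction energy is, for both members, the difference between the separate, relaxed molecules of the two sides, left-hand side subtracted from right-hand side; the structures of reactants and products were optimised once, in the gas phase, and both media use them; the level B3LYP-D3(BJ)/def2-SVP and electronic energy are common to the four reaction energies; a difference of 1.0 kcal/mol or less is too close to call; above that, the lower reaction energy is the more negative or less positive one. The reaction energies in the gas phase are 25.6 kcal/mol (the acetoxymethyl member) and 31.2 kcal/mol (the 4-fluorophenyl member): the acetoxymethyl member is lower in reaction energy by 5.6 kcal/mol. The acetoxymethyl member has a reaction energy of 26.7 kcal/mol in a conductor-like polarizable continuum model of acetonitrile, the 4-fluorophenyl member one of 33.6 kcal/mol: the acetoxymethyl member is lower in reaction energy by 6.9 kcal/mol. The 4-fluorophenyl member's reaction energy less the acetoxymethyl member's equals the energy of an exchange on paper, in which the 4-fluorophenyl member's reaction runs forwards and the acetoxymethyl member's backwards. Between the gas phase and the conductor-like model of acetonitrile the shifts in reaction energy are +1.1 kcal/mol for the acetoxymethyl member, +2.4 kcal/mol for the 4-fluorophenyl member; with its sign, the difference is +5.6 kcal/mol before and +6.9 kcal/mol after the change, 1.3 kcal/mol apart. From 281 reactions of this class 387 pairs were formed and counted: 0.4 kcal/mol is the median size of a difference's change, 1.8 kcal/mol that of a reaction energy's shift; in eight pairs out of ten the change is 1.0 kcal/mol or less; a lower member is named in the gas phase in 227 pairs; in the conductor-like model of acetonitrile that member stays lower in 215, gives way in 1, and the call is too close in 11; this pair is one of the pairs counted for the class. On a further pair from this class, carry the difference in the gas phase over unchanged; eight times out of ten the difference in the conductor-like model of acetonitrile lies within 1.0 kcal/mol of that; in 215 of the 227 ranked pairs the lower member stays the same; a difference changes by 0.4 kcal/mol in the median, a reaction energy on its own shifts by 1.8 kcal/mol: at least twice as much; what is measured is the change of medium, not the error of the continuum model. In this pair the difference changes by 1.3 kcal/mol, outside the rule's 1.0 kcal/mol; the ranking is the same both times: the acetoxymethyl member lies lower in the gas phase and in the conductor-like model of acetonitrile.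

How often such an estimate holds was counted on some computed cases of the class; for further cases it may hold less often.

With the geometries unchanged, a better level, ωB97M-V/def2-TZVP, gives gas-phase reaction energies of +19.8 kcal/mol for the acetoxymethyl member and +23.2 kcal/mol for the 4-fluorophenyl member.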